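`O=[C:9]=[CH:6]Br.FC(F)(F)c1cccc([CH:5]=[O:3])c1`

Draw the two reactions side by side and the partners are plain. Bromoketene, `O=[C:9]=[CH:6]Br`, carries its bromine on C6 and has C9 as its central carbon. Each aldehyde has its aryl group on C5, the carbonyl carbon, and O3 is the carbonyl oxygen. C6-C5 and C9-O3 are the new bonds. The drawn product is a four-membered ring. The one thing changed is the group on C5: 3-(trifluoromethyl)phenyl in one member, 2-methoxyphenyl in the other. That group sits directly on an atom that gains a bond. The trifluoromethyl group stands meta on the ring and the methoxy group stands ortho, both counted from the ring carbon joined to C5.

From the structures the forecaster reasoned that O3 would attack C9 and that positive charge would build on C5. It reasoned that the methoxy group should feed electron density toward C5 and should support that charge. It thought the trifluoromethyl group would pull electron density from the ring and would make that charge more costly. The forecaster concluded that the 2-methoxyphenyl member should have the lower barrier, and it guessed a size for the gap.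

Energies are given in electronic energy at ωB97M-V/def2-TZVP//B3LYP-D3(BJ)/def2-SVP in the gas phase, unless something else is named, and a barrier is counted from the separated molecules. The blind forecast that the 2-methoxyphenyl member would have the lower barrier holds: the barrier in electronic energy above the separated molecules at ωB97M-V/def2-TZVP//B3LYP-D3(BJ)/def2-SVP in the gas phase for the 3-(trifluoromethyl)phenyl member, 18.2 kcal/mol, is higher than that for the 2-methoxyphenyl member, 14.7 kcal/mol. As for the size of the difference, the blind forecast of 2.5 kcal/mol for the gap by which the 2-methoxyphenyl member would lie below the other, both barriers taken in electronic energy above the separated molecules at ωB97M-V/def2-TZVP//B3LYP-D3(BJ)/def2-SVP in the gas phase, came out 1.0 kcal/mol too small, which counts as a hit. The barrier in electronic energy above the separated molecules at ωB97M-V/def2-TZVP//B3LYP-D3(BJ)/def2-SVP in the gas phase of the 2-methoxyphenyl member lies 3.5 kcal/mol below that of the 3-(trifluoromethyl)phenyl member.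

Now to the transition states, bond by bond. The bond orders are of Wiberg's kind, in the IAO basis, at B3LYP-D3(BJ)/def2-SVP. The changed group stands on C5. The next bond to ask about is C6-C5, with C9-O3 beside it. The optimised structures show C6-C5 at 2.54 Å and C9-O3 at 1.62 Å at the transition state of the 3-(trifluoromethyl)phenyl member, against C6-C5 at 2.55 Å and C9-O3 at 1.57 Å at the transition state of the 2-methoxyphenyl member. At the transition state of the 3-(trifluoromethyl)phenyl member, C6-C5 is less advanced than C9-O3, and C9-O3 is further along than C6-C5 at the transition state of the 2-methoxyphenyl member. Turning to the oxygen end, C9-O3 at the transition state of the 3-(trifluoromethyl)phenyl member, 1.62 Å, is longer than that bond at the transition state of the 2-methoxyphenyl member, 1.57 Å. The two members are about the same in the C6-C5 distance, the mean share of their change in bond order that the two forming bonds have made and the synchronicity, all at the transition state.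

At the product end of the step, the reaction energy in electronic energy between the separate, relaxed molecules of the two sides at ωB97M-V/def2-TZVP//B3LYP-D3(BJ)/def2-SVP in the gas phase for the 2-methoxyphenyl member, -35.8 kcal/mol, is lower than that for the 3-(trifluoromethyl)phenyl member, -33.3 kcal/mol. The pair can be read once more with the method that produced the geometries: the barrier in electronic energy above the separated molecules at B3LYP-D3(BJ)/def2-SVP in the gas phase for the 2-methoxyphenyl member, 8.0 kcal/mol, is lower than that for the 3-(trifluoromethyl)phenyl member, 11.5 kcal/mol.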